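`C[Si](C)(C)C[C:7]1=[CH:9][C@H:3](C)[O:1]1>>C[Si](C)(C)C[C:7](/[CH:9]=[CH:3]/C)=[O:1]`

`C[Si](C)(C)[C:7]1=[CH:9][C@@H:3](C)[O:1]1>>C[Si](C)(C)[C:7](/[CH:9]=[CH:3]/C)=[O:1]`

The two reactions shown share their class: either one, taken from left to right as drawn, is a four-electron ring opening of a 2H-oxete.

Both members start from a four-membered ring of one oxygen and three carbons, and both end in an open chain. On the left-hand side of each member, the ring runs from O1 to C3, on to C9, on to C7 and back to O1, with a methyl group on C3 and the carbon-carbon double bond between C7 and C9. On the right-hand side of each member, the chain runs from O1 to C7, then C9, then C3, then the methyl group, with a carbonyl at C7 and a carbon-carbon double bond between C9 and C3. In both members, O1-C3 breaks. O1-C7 rises to a double bond, C9-C3 rises to a double bond, and C7-C9 drops to a single bond.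

The one group that is changed stands on C7. In the (trimethylsilyl)methyl member, C7 carries a methylene carbon, and the silicon sits on that carbon, next to C7. In the trimethylsilyl member, the silicon sits directly on C7. On the left-hand side, C7 is a ring carbon; on the right-hand side, it is the carbonyl carbon, and in both places the group is attached to it.

Either member's reaction energy is a difference between the reactant and the product, each at its lowest located minimum: right-hand side less left-hand side; neither kind of energy has structures of its own: structures and harmonic frequencies are those of B3LYP-D3(BJ)/def2-SVP; reaction energies are ranked with their signs, the more negative being the lower, and not ranked at 1.0 kcal/mol or less apart; only the kind of energy changes; level and medium stay B3LYP-D3(BJ)/def2-SVP and the gas phase; free energy is meant at 298.15 K, with each molecule as an ideal gas at 1 atm.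

The (trimethylsilyl)methyl member has a reaction energy of -28.2 kcal/mol in electronic energy, the trimethylsilyl member one of -22.8 kcal/mol; the difference comes to 5.4 kcal/mol, and the lower value belongs to the (trimethylsilyl)methyl member.

In free energy the (trimethylsilyl)methyl member shows a reaction energy of -29.3 kcal/mol, the trimethylsilyl member one of -24.3 kcal/mol: the (trimethylsilyl)methyl member is lower in reaction energy by 5.0 kcal/mol.

The trimethylsilyl member's reaction energy less the (trimethylsilyl)methyl member's equals the energy of an exchange on paper, in which the trimethylsilyl member's reaction runs forwards and the (trimethylsilyl)methyl member's backwards.

The step from electronic energy to free energy changes the reaction energy of the (trimethylsilyl)methyl member by -1.1 kcal/mol and that of the trimethylsilyl member by -1.5 kcal/mol: the difference goes from +5.4 kcal/mol to +5.0 kcal/mol, a change of 0.4 kcal/mol.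

From 264 reactions of this class 368 pairs were formed and counted: the median shift of a reaction energy is 1.4 kcal/mol in size, the median change of a difference 0.4 kcal/mol; eight in ten differences change by 0.7 kcal/mol or less; for the 303 pairs that can be ranked in electronic energy, the ranking in free energy is the same in 290, reversed in none and too close to call in 13; this pair was itself counted.

Given a further pair from this class, take the difference as it stands in electronic energy and use that value in free energy: eight pairs out of ten stay within 0.7 kcal/mol; the ranking is kept in 290 of 303 ranked pairs; for a single reaction energy the median shift is 1.4 kcal/mol, two times the difference's 0.4 kcal/mol or more; agreement between the two settings is counted; the accuracy of the harmonic treatment is a separate matter.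

This pair: a change of 0.4 kcal/mol in the difference, within the 0.7 kcal/mol that covers eight pairs in ten; and the (trimethylsilyl)methyl member keeps the lower reaction energy from electronic energy to free energy.

How often such an estimate holds was counted on some computed cases of the class; for further cases it may hold less often.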